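Let us put the step on the board: `CC[C@@H:4]1[C:9](=O)[CH:5]=[C:2]1c1ccccc1>>CC/[CH:4]=[C:2](\c1ccccc1)[CH:5]=[C:9]=O`.

One bond has to break: C9-C4, the ring bond between the carbonyl carbon and the carbon that bears the ethyl group. No new bond joins two atoms that were apart. The rest is a shift of double bonds along the atoms we already have. C5-C2, the ring double bond with the phenyl group on C2, drops to a single bond. C2-C4 rises to a double bond. C9-C5 rises to a double bond, and C9 keeps its oxygen. So the four-membered ring of the reactant is gone in the product, and an open chain carries the ethyl group on C4 and the phenyl group on C2.

As drawn, from left to right, this step is an electrocyclic ring opening of a cyclobutenone to a vinylketene.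

What does it cost to take C9-C4 apart, how high is the saddle point on the way, and how much of that number belongs to the level we pick? We locate the saddle point and the minima on both sides at B3LYP-D3(BJ)/def2-SVP, and every other level we write down is a single point on those structures. The level is B3LYP-D3(BJ)/def2-SVP in the gas phase and the energies are given in electronic energy, unless something else is named; a barrier is counted from the reactant at its lowest located minimum.

Before any barrier, let us ask what each change of level does to it. We begin with the level that carries the same name on the left of the slash and another basis set on the right. Set against B3LYP-D3(BJ)/def2-SVP, B3LYP-D3(BJ)/def2-TZVP//B3LYP-D3(BJ)/def2-SVP lowers the barrier, counted from the reactant at its lowest located minimum, by 1.4 kcal/mol, both in electronic energy in the gas phase. Next comes a level with another name on both sides of the slash. Set against B3LYP-D3(BJ)/def2-SVP, M06-2X/6-31G(d)//B3LYP-D3(BJ)/def2-SVP raises the barrier, counted from the reactant at its lowest located minimum, by 3.4 kcal/mol, both in electronic energy in the gas phase. The last level on our list shares its basis set with the one we began with. Set against B3LYP-D3(BJ)/def2-SVP, PBE0-D3(BJ)/def2-TZVP//B3LYP-D3(BJ)/def2-SVP raises the barrier, counted from the reactant at its lowest located minimum, by 1.2 kcal/mol, both in electronic energy in the gas phase.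

With the shifts on the board, we write down the barriers themselves in that order. Level after level on the same structures (the saddle point and the minima on both sides, from B3LYP-D3(BJ)/def2-SVP), the barrier in electronic energy above the reactant at its lowest located minimum in the gas phase reads 25.9 kcal/mol at B3LYP-D3(BJ)/def2-SVP, 24.5 kcal/mol at B3LYP-D3(BJ)/def2-TZVP, 29.3 kcal/mol at M06-2X/6-31G(d) and 27.1 kcal/mol at PBE0-D3(BJ)/def2-TZVP.

Each level still has to answer for the other end of the path, the open chain against the ring. The level of our geometries gives the step a 1.6 kcal/mol reaction energy between the reactant and the product, each at its lowest located minimum, in electronic energy at B3LYP-D3(BJ)/def2-SVP in the gas phase. Beside it we write a -0.8 kcal/mol reaction energy between the reactant and the product, each at its lowest located minimum, in electronic energy at B3LYP-D3(BJ)/def2-TZVP//B3LYP-D3(BJ)/def2-SVP in the gas phase. The next line on the board holds a 4.0 kcal/mol reaction energy between the reactant and the product, each at its lowest located minimum, in electronic energy at M06-2X/6-31G(d)//B3LYP-D3(BJ)/def2-SVP in the gas phase. The final line holds a 4.1 kcal/mol reaction energy between the reactant and the product, each at its lowest located minimum, in electronic energy at PBE0-D3(BJ)/def2-TZVP//B3LYP-D3(BJ)/def2-SVP in the gas phase.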